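`C/[N+:3]([CH2-:4])=[CH:5]/[C:9](C)=O.N#CC[CH:2]=[CH2:7]>>C[N:3]1[CH2:4][C@H:2](CC#N)[CH2:7][C@@H:5]1[C:9](C)=O`

`C/[N+:3]([CH2-:4])=[CH:5]/[C:9](C)=O.O=[N+]([O-])[CH:2]=[CH2:7]>>C[N:3]1[CH2:4][C@H:2]([N+](=O)[O-])[CH2:7][C@@H:5]1[C:9](C)=O`

One class holds both reactions shown: taken from left to right as drawn, either one is a 1,3-dipolar cycloaddition of an azomethine ylide to an alkene.

Both the cyanomethyl member and the nitro member start from the same azomethine ylide, `[CH2-:4]/[N+:3](C)=[CH:5]\[C:9](C)=O`: N3 bears a methyl group and the formal positive charge, C4 is a methylene end with the formal negative charge, and C5 is joined to N3 by a double bond and carries an acetyl group through C9. The other molecule on the left-hand side is an alkene with a methylene end, C7, and a substituted carbon, C2: `[CH2:7]=[CH:2]CC#N` in the cyanomethyl member and `[CH2:7]=[CH:2][N+](=O)[O-]` in the nitro member. On the right-hand side of each reaction stands one molecule, a five-membered ring of N3, C4, C2, C7 and C5. It has two bonds that the left-hand side lacks, C5-C7 and C4-C2. No pair of atoms bonded on the left-hand side is parted on the right-hand side. C7-C2 drops to a single bond, N3 and C5 are joined by a single bond, and both formal charges are gone. The one group that is changed sits on C2, an atom of the new bond C4-C2, on both sides of the reaction. In the cyanomethyl member it is the cyanomethyl group, joined to C2 through its methylene carbon, which stands between C2 and the cyano group. In the nitro member it is the nitro group, joined to C2 through its nitrogen atom.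

The structures of reactants and products were optimised once, in the gas phase, and both media use them; both reaction energies are defined alike: the difference between the separate, relaxed molecules of the two sides, with the left-hand side subtracted; which member has the lower, that is the more negative, reaction energy is said only for differences above 1.0 kcal/mol; the reaction energies compared are electronic ones, from the single level B3LYP-D3(BJ)/def2-SVP. In the gas phase the reaction energy of the cyanomethyl member is -52.5 kcal/mol and that of the nitro member -55.5 kcal/mol: a difference of 3.0 kcal/mol, and the nitro member lies lower. The cyanomethyl member has a reaction energy of -49.9 kcal/mol in a conductor-like polarizable continuum model of toluene, the nitro member one of -53.0 kcal/mol; the difference comes to 3.1 kcal/mol, and the lower value belongs to the nitro member. On paper, the nitro member's reaction forwards and the cyanomethyl member's backwards add up to an exchange, whose energy is the nitro member's reaction energy less the cyanomethyl member's. As the medium changes, the cyanomethyl member's reaction energy shifts by +2.6 kcal/mol, the nitro member's by +2.5 kcal/mol: the difference goes from -3.0 kcal/mol to -3.1 kcal/mol, a change of 0.1 kcal/mol. Within the class (381 counted pairs from 354 reactions), signs aside, the median is 2.3 kcal/mol for a reaction energy's shift and 0.3 kcal/mol for a difference's change, and 0.5 kcal/mol bounds the change in eight pairs out of ten; 298 pairs can be ranked in the gas phase, and in the conductor-like model of toluene the ranking is unchanged in 288, reversed in none and lost, as too close, in 10; this pair is part of that count. For a pair of the class that was not counted, estimate the difference in the conductor-like model of toluene by the one in the gas phase; eight times out of ten the two lie within 0.5 kcal/mol; the lower member stays the lower in 288 of 298 pairs that can be ranked; the 0.3 kcal/mol of a difference compares with 2.3 kcal/mol for a reaction energy on its own: at least double; agreement between the two settings is counted; the accuracy of the continuum model is a separate matter. Carried over unchanged, this pair's difference would be off by 0.1 kcal/mol, within the 0.5 kcal/mol allowed; in the gas phase as in the conductor-like model of toluene, the lower reaction energy belongs to the nitro member.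

How often such an estimate holds was counted on some computed cases of the class; for further cases it may hold less often.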